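Look at the molecule `CN[CH:1]([OH:8])[CH2:5][CH:7]=[O:4]` as it is drawn, and take stock of what sits on the reacting atoms. C1 carries a hydrogen, a methylamino group and the hydroxyl oxygen O8, and O8 carries H8. The methylene carbon C5 is the neighbour of C1. C5 is joined in turn to C7, the aldehyde carbon, whose oxygen is O4. Count round: O8, H8, O4, C7, C5, C1. That makes six atoms, so the reacting atoms can close a ring of six.

What has to happen to reach `[CH2:5]=[CH:7][OH:4]` and `CN[CH:1]=[O:8]`? O4-H8 forms. O8-H8 breaks. C5-C1 breaks, and that cuts the chain into two molecules. C1-O8 rises to a double bond, C7-C5 rises to a double bond, and C7-O4 drops to a single bond.

What would you expect with nothing but these drawings? The forecaster pictured the electrons moving round the ring in one loop, and it expected a single stage through one saddle with no charged intermediate. The forecaster reasoned that the nitrogen on C1 should feed its lone pair into the growing carbonyl group and ease the departure of C5. The forecaster thought that the aldehyde oxygen should take up the hydrogen readily. The forecaster argued that a carbon-carbon single bond must still be broken, so the barrier should stay costly for an uncatalysed reaction. On timing, the forecaster reasoned that the hydrogen is light and that the two oxygens should already be disposed toward each other, so O4-H8 would change before C5-C1. The forecaster judged that the saddle should sit midway.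

Now walk the path. Two conventions to begin with: by bond order is meant the Wiberg bond order in the IAO basis, by charge the IAO charge; and energies are given in electronic energy at B3LYP-D3(BJ)/def2-SVP in the gas phase, unless something else is named, and a barrier is counted from the minimum at the reactant end of the path.

Stop on the way up and look at three things: where H8 stands between its two oxygens, what separates C5 from C1, and the energy. The calculation finds that at 50% of the stretch of the path in which the bonds change the electronic energy at B3LYP-D3(BJ)/def2-SVP in the gas phase is 16.8 kcal/mol above the minimum at the reactant end of the path, with O4-H8 at 1.45 Å (bond order 0.22), O8-H8 at 1.03 Å (0.64), C5-C1 at 2.10 Å (0.49).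

Where is the top? The calculation places it so that the transition state lies at 59% of the stretch of the path in which the bonds change. How high is it? The calculation gives a barrier of 17.4 kcal/mol in electronic energy above the minimum at the reactant end of the path at B3LYP-D3(BJ)/def2-SVP in the gas phase. On the same geometries the second method gives a barrier of 23.6 kcal/mol in electronic energy above the minimum at the reactant end of the path at ωB97M-V/def2-TZVP//B3LYP-D3(BJ)/def2-SVP in the gas phase. On the height: the blind forecast of 32.0 kcal/mol for the barrier in electronic energy above the minimum at the reactant end of the path at B3LYP-D3(BJ)/def2-SVP in the gas phase came out 14.6 kcal/mol too high.

On the position of the saddle: the blind forecast that the transition state would be central holds: judged by how far the bond changes have come, the transition state is central.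

Now step past the top and ask the same three questions again: which oxygen has H8, what is left between C5 and C1, and where the energy stands. The calculation finds that at 74% of the stretch of the path in which the bonds change the electronic energy at B3LYP-D3(BJ)/def2-SVP in the gas phase is 11.5 kcal/mol above the minimum at the reactant end of the path, with O4-H8 at 1.03 Å (bond order 0.62), O8-H8 at 1.40 Å (0.24), C5-C1 at 2.27 Å (0.18).

Does the path pause anywhere between these points? On its shape: the blind forecast that the path would run in one stage holds: the path runs in one stage.

That leaves the question of sequence among the bonds. At the saddle itself, C5-C1 is further along than O4-H8 at the transition state. On the sequence over the whole path: the blind forecast that O4-H8 would change before C5-C1 along the path is one that the numbers lean against: they put C5-C1 ahead, though not by enough on every measure for a firm call.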